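What bonds change in `Br[C:8]#[N+:6][O-:5].FC(F)(F)/[N:7]=[CH:1]/c1ccccc1>>FC(F)(F)[N:7]1[C:8](Br)=[N:6][O:5][C@H:1]1c1ccccc1`, and how does the barrier of this step stand? As drawn, from left to right, this step is a 1,3-dipolar cycloaddition of a nitrile oxide to an imine.

Two bonds have to be made, C8-N7 and O5-C1, and none has to be broken outright. C8-N7 joins the carbon end of the nitrile oxide to the nitrogen of the imine, and O5-C1 joins the oxygen end of the nitrile oxide to the imine carbon. The nitrile oxide is a chain of three atoms, C8, N6 and O5, with a bromine on C8; N6 carries a formal positive charge and O5 a formal negative charge. The imine has its double bond between N7 and C1, with a trifluoromethyl group on N7, and a phenyl group and one hydrogen on C1. The triple bond C8-N6 becomes a double bond, and N7-C1 drops to a single bond. The product is a ring of five atoms, in the order C1, N7, C8, N6, O5, and its drawing has no formal charges. In that ring, C8 has a double bond to N6 and a single bond to N7, N7 has three single bonds, and O5 has two single bonds, one to N6 and one to C1. C1 bears four different substituents, and the drawing gives this new stereocentre one configuration.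

The zero of every barrier is the separated molecules; nothing was optimised in a solvent model: the gas-phase geometries are kept, and the energy in such a model is computed on them as they are; every barrier here is an electronic energy at B3LYP-D3(BJ)/def2-SVP. This step's barrier is 5.6 kcal/mol in the gas phase and 8.1 kcal/mol in a conductor-like polarizable continuum model of acetonitrile, and the shift is +2.5 kcal/mol. Across the 73 steps counted in this class, the barrier shifts by a median of +2.2 kcal/mol, in eight of ten steps by +0.6 kcal/mol to +3.2 kcal/mol; this step belongs to those counted and lies within that span. For a further step that belongs to this class, the barrier in the conductor-like model of acetonitrile is estimated as the one in the gas phase plus 2.2 kcal/mol, in most cases within 1.6 kcal/mol, the span's greatest distance from the median; the margin tells how well the one medium's barrier can stand in for the other's, nothing on the continuum model's accuracy; more than half of the median shift is margin here (1.6 kcal/mol of 2.2 kcal/mol): the direction carries to a further step, the size much less so. For the step at hand, 5.6 kcal/mol plus 2.2 kcal/mol gives 7.8 kcal/mol; computed in the conductor-like model of acetonitrile, the barrier is 8.1 kcal/mol, so that 0.3 kcal/mol lies between the two, inside the margin; the barrier in the gas phase, left as it is, lies 2.5 kcal/mol from the value computed in the conductor-like model of acetonitrile.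

How often such an estimate holds was counted on some computed cases of the class; for further cases it may hold less often.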